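Which bonds have to be made and broken in `FC(F)(F)O[C:4]1=[CH:1][CH2:3]O[CH2:8]1>>FC(F)(F)O[c:4]1[cH:1][cH:3]o[cH:8]1.[H][H]`? You have to make H3-H8 and break H3-C3 and C8-H8: one bond forms, two are lost. As drawn, from left to right, this step is a loss of dihydrogen from a five-membered ring (a 1,4-elimination across the ring).

What are you looking at on the left? The reactant is `FC(F)(F)O[C:4]1=[CH:1][CH2:3]O[CH2:8]1`. Walk round its five-membered ring and you meet C4, C1, C3, the unlabelled ring oxygen and C8, and C8 closes back onto C4. The ring holds one double bond, the one between C4 and C1. C4 carries the sole substituent, a trifluoromethoxy group, bound through its oxygen, and C1 carries one hydrogen.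

Where do the departing hydrogens sit? C3 and C8 are the two methylene carbons of the ring, and each is bonded to the ring oxygen. C3 bears H3 and one further hydrogen; C8 bears H8 and one further hydrogen. You can see that H3 and H8 start on different carbons, with the ring oxygen between those carbons. They leave as one molecule, `[H][H]`.

And what do you hold on the right? The other product is `FC(F)(F)O[c:4]1[cH:1][cH:3]o[cH:8]1`, a furan ring with the same five ring atoms. C1-C4 drops to a single bond, while C3-C1 rises to a double bond and C4-C8 rises to a double bond. C3 and C8 now bear one hydrogen each, and the trifluoromethoxy group is still on C4.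

Geometries from B3LYP-D3(BJ)/def2-SVP; on them electronic energies in the gas phase, barriers from the reactant at its lowest located minimum. This step's barrier is 54.0 kcal/mol at B3LYP/def2-SVP and 52.6 kcal/mol at B3LYP-D3(BJ)/def2-SVP: it moves by -1.4 kcal/mol. Among the 149 steps of its class computed alike the median move is -1.5 kcal/mol; between -2.1 kcal/mol and -0.9 kcal/mol lie eight of ten: this step lies inside that span. What to allow for on a next step of this class computed alike: 0.6 kcal/mol around the barrier at B3LYP/def2-SVP with the class's median added, as in eight of ten or more of these steps. Held against this step: the sum, 52.5 kcal/mol, lies 0.1 kcal/mol from the barrier at B3LYP-D3(BJ)/def2-SVP, 52.6 kcal/mol: inside the allowance.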